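Only the structures are open to view at the start, along with the list of bonds that change, while every number of the calculation stays hidden: `C[CH:5]([CH:8]=O)[CH3:1]>>C[CH:5]=[CH2:1].O=[CH2:8]`. In the drawn reactant, C5 carries a methyl group, the aldehyde carbon C8 and the carbon C1, and H1 is one of the hydrogens on C1. In the step the C1-H1 bond breaks, the C5-C8 bond breaks, the new bond C8-H1 forms, and C1-C5 rises to a double bond. The fragments are propene and formaldehyde. The reacting atoms C1, C5, C8 and H1 form a ring of four atoms at the transition state.

The forecaster reasoned that the hydrogen would have to bridge two carbons that were being pulled apart. It judged that such a four-centre shift would be among the costliest closed-shell steps. It argued that the oxygen lone pairs would give little help since the hydrogen would land on carbon. The forecaster reasoned that the barrier should stand not far beneath outright homolysis. The forecaster also reasoned that the reaction would be endothermic, with a strong carbon-carbon sigma bond and a strong primary carbon-hydrogen bond traded for a pi bond and an aldehydic carbon-hydrogen bond. It concluded that the transition state should be displaced toward products and should be late. The forecaster expected C5-C8 to be stretched far beyond its normal length. It expected C8-H1 to be substantially formed yet still longer than a normal carbon-hydrogen bond.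

The calculation now takes these points one at a time. The saddle point connecting the two ends of the step has a single imaginary frequency of 1273i cm-1, and the path has a single stage. As for the atoms that travel in that mode, C1-H1 makes up 66% of the stretching of the three forming and breaking bonds in the imaginary mode, C8-H1 makes up 27% of the stretching of the three forming and breaking bonds in the imaginary mode, and C5-C8 makes up 7% of the stretching of the three forming and breaking bonds in the imaginary mode.

The first question is the height of the climb. Unless something else is named, an energy here is an electronic energy at M06-2X/def2-TZVP on geometries from B3LYP-D3(BJ)/def2-SVP in the gas phase, and a barrier is counted from the minimum at the reactant end of the path. For this step the calculation gives a barrier in electronic energy above the minimum at the reactant end of the path at M06-2X/def2-TZVP//B3LYP-D3(BJ)/def2-SVP in the gas phase that comes to 79.7 kcal/mol. The blind forecast of 79.0 kcal/mol for the barrier in electronic energy above the minimum at the reactant end of the path at M06-2X/def2-TZVP//B3LYP-D3(BJ)/def2-SVP in the gas phase was 0.7 kcal/mol too low, which counts as a hit. The energy balance of the step comes to a reaction energy of 30.7 kcal/mol in electronic energy between the minima at the two ends of the path at M06-2X/def2-TZVP//B3LYP-D3(BJ)/def2-SVP in the gas phase.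

Next comes the geometry of the three bonds that form or break. The carbon-carbon bond to the aldehyde carbon runs from a C5-C8 distance of 1.52 Å at the reactant end of the path to a C5-C8 distance of 1.80 Å at the transition state. The forecast of 2.15 Å for C5-C8 was 0.35 Å too long. The forming carbon-hydrogen bond passes through a C8-H1 distance of 1.26 Å. The forecast of 1.45 Å for C8-H1 was 0.19 Å too long. Its end point is a C8-H1 distance of 1.12 Å at the product end of the path. The carbon-hydrogen bond being given up spans a C1-H1 distance of 1.10 Å at the reactant end of the path and then a C1-H1 distance of 1.59 Å at the transition state.

The bond orders are of Wiberg's kind, in the IAO basis and the charges are IAO charges, at B3LYP-D3(BJ)/def2-SVP. On the methyl carbon the calculation has -0.38 e on C1 at the reactant end of the path and then -0.18 e on C1 at the transition state. The aldehyde carbon carries 0.27 e on C8 at the reactant end of the path and then 0.14 e on C8 at the transition state. The migrating hydrogen carries 0.13 e on H1 at the reactant end of the path and then 0.09 e on H1 at the transition state.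

The bond orders open with C1-H1 with a bond order of 0.26 and C5-C8 with a bond order of 0.59. The new bond and the future double bond appear with C8-H1 with a bond order of 0.59 and C1-C5 with a bond order of 1.22. Measured against the end of the path, C8-H1 has covered 65% of the way to its product bond order, C1-H1 has covered 73% of the way to its product bond order, and C5-C8 has covered 41% of the way to its product bond order. At the transition state, C8-H1 is further along than C5-C8, and at the transition state, C5-C8 is less advanced than C1-H1. The three forming and breaking bonds have made 60% of their change in bond order on average at the transition state. The blind forecast that the transition state would be late does not hold: the saddle point is central.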